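`O=[N+]([O-])c1ccc(C[C:2]#[CH:3])cc1.C[S:7][OH:8]`

Two bonds have to be made here, C3-H8 and C2-S7, and one has to break, O8-H8, in the reaction on our board: `O=[N+]([O-])c1ccc(C[C:2]#[CH:3])cc1.C[S:7][OH:8]>>C[S@:7]([C:2](Cc1ccc([N+](=O)[O-])cc1)=[CH2:3])=[O:8]`. The step drawn here, read from left to right, is a syn addition of a sulfenic acid to an alkyne over five centres, giving the vinyl sulfoxide. Partner A is `[CH:3]#[C:2]Cc1ccc([N+](=O)[O-])cc1`, which bears C2 and C3, and partner B is `C[S:7][OH:8]`, which bears S7, O8 and H8.

Let us look at the atoms. C3 is the terminal alkyne carbon and carries its own hydrogen. C2 carries a methylene group, which leads to a benzene ring with a nitro group at the opposite ring position. S7 carries a methyl group and O8, and O8 carries H8. In the product, the former H8 is bonded to C3 and S7 is bonded to C2, C3-C2 is drawn double where it was drawn triple, and S7-O8 is drawn double where it was drawn single.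

What do we need to ask? Do these changes happen in one event, or is there an intermediate on the way? How far has each bond come at the top of the path? Which partner hands over electrons?

The path runs in one stage, and we can go straight to the transition state, where the optimised structure has lengths of 1.45 Å for C3-H8 and 2.37 Å for C2-S7 and 1.16 Å for O8-H8 at the transition state. Next to those we put the ends of the path: C3-H8 measuring 1.09 Å at the product end of the path, C2-S7 measuring 1.84 Å and O8-H8 measuring 0.98 Å at the reactant end of the path.

Which motions carry us across the saddle point? The calculation finds a single imaginary frequency of 841i cm-1. C3-H8 makes up 55% of the stretching of the three forming and breaking bonds in the imaginary mode, and O8-H8 makes up 44% of the stretching of the three forming and breaking bonds in the imaginary mode. C2-S7 makes up 1% of the stretching of the three forming and breaking bonds in the imaginary mode.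

Now we need a scale for progress. Bond orders are Wiberg bond orders in the IAO basis and charges are IAO charges, at B3LYP-D3(BJ)/def2-SVP. How far has each bond come? C3-H8 has covered 38% of the way to its product bond order at the transition state, C2-S7 has covered 46% of the way to its product bond order and O8-H8 has covered 39% of the way to its product bond order. On average the three forming and breaking bonds stand at 41% of their change in bond order, and the transition state is central. And the two bonds at H8? At the transition state, O8-H8 and C3-H8 are about equally far along, and along the path O8-H8 and C3-H8 change together.

Which partner gives electrons? Partner B has given up 0.17 e of charge at the transition state, and partner A has taken up 0.17 e of charge at the transition state.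

How high is this crossing? What follows is electronic energy at M06-2X/def2-TZVP on geometries from B3LYP-D3(BJ)/def2-SVP in the gas phase, with each barrier counted from the separated molecules, wherever nothing else is named. On that footing the calculation puts the step at a 12.1 kcal/mol barrier in electronic energy above the separated molecules at M06-2X/def2-TZVP//B3LYP-D3(BJ)/def2-SVP in the gas phase.

What does it cost to bend each partner into shape? The electronic distortion energy of partner A at B3LYP-D3(BJ)/def2-SVP in the gas phase, 21.7 kcal/mol, is larger than that of partner B, 18.2 kcal/mol. The 21.7 kcal/mol of electronic energy to distort partner A, the 18.2 kcal/mol of electronic energy to distort partner B and the electronic interaction energy of -34.8 kcal/mol between them add up to the barrier of 5.1 kcal/mol in electronic energy above the separated molecules at B3LYP-D3(BJ)/def2-SVP in the gas phase.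

Where does the step end? We arrive at the vinyl sulfoxide with a reaction energy that comes to -28.6 kcal/mol in electronic energy between the separate, relaxed molecules of the two sides at M06-2X/def2-TZVP//B3LYP-D3(BJ)/def2-SVP in the gas phase.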